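`C/[C:3](C1OCCO1)=[S+:6]\[O-:5].FC(F)(F)[C:4]#[CH:7]`

Five atoms make the ring to watch here, C3, S6, O5, C4 and C7, and the step as drawn is `C/[C:3](C1OCCO1)=[S+:6]\[O-:5].FC(F)(F)[C:4]#[CH:7]>>C[C@@:3]1(C2OCCO2)[S:6][O:5][C:4](C(F)(F)F)=[CH:7]1`.

As drawn, from left to right, this step is a 1,3-dipolar cycloaddition of a sulfine (a thiocarbonyl oxide) to an alkyne.

Take the structures one at a time. In `C/[C:3](=[S+:6]\[O-:5])C1OCCO1`, C3 carries a methyl group and a saturated ring with two oxygens, attached through the ring carbon between those oxygens. C3 is double-bonded to S6. S6 has a formal positive charge, and O5, bonded to S6, has a formal negative one. In `[CH:7]#[C:4]C(F)(F)F`, a terminal alkyne, C4 bears the trifluoromethyl group, C7 bears the hydrogen, and a triple bond joins the two carbons.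

Now the other side, `C[C@:3]1(C2OCCO2)[CH:7]=[C:4](C(F)(F)F)[O:5][S:6]1`. Two bonds form: C3-C7 joins the carbon with the methyl group to the hydrogen-bearing alkyne carbon, and O5-C4 joins the oxygen to the carbon with the trifluoromethyl group. That closes the ring, with S6 and O5 still neighbours. C3-S6 drops to a single bond, and C7-C4 goes from triple to double as drawn. The formal charges on S6 and O5 are gone. C3 is now a ring carbon with four single bonds: to the methyl group, the ring with two oxygens, S6 and C7.

Open questions for later me. Where along the path does the transition state lie? How high is the barrier? What shape does the energy profile have? Do C3-C7 and O5-C4 change together or one after the other?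

A note on conventions: what follows is electronic energy at B3LYP-D3(BJ)/def2-SVP in the gas phase wherever nothing else is named, with each barrier counted from the complex of the two partners. Also, by bond order is meant the Wiberg bond order in the IAO basis.

Now walk the path from the reactant end. The two gaps to read are the ones between C3 and C7 and between O5 and C4, with the energy alongside. 4% into the stretch of the path in which the bonds change, the electronic energy at B3LYP-D3(BJ)/def2-SVP in the gas phase stands at 9.0 kcal/mol above the complex of the two partners; C3-C7 is 2.61 Å long (bond order 0.07), O5-C4 is 2.46 Å long (0.07).

Next stop is the top of the climb, the point where the energy along the path peaks. The transition state lies at 39% of the stretch of the path in which the bonds change. Placing that point among the bond changes, judged by how far the bond changes have come, the transition state is early.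

How high is that top? The climb comes out as a barrier in electronic energy above the complex of the two partners at B3LYP-D3(BJ)/def2-SVP in the gas phase that comes to 17.2 kcal/mol. Right beside it stands a barrier in electronic energy above the complex of the two partners at ωB97M-V/def2-TZVP//B3LYP-D3(BJ)/def2-SVP in the gas phase that comes to 24.1 kcal/mol.

And the shape of the profile? The path runs in one stage.

That leaves the two new bonds: together, or one after the other? C3-C7 reaches half of its change at 49% of the stretch of the path in which the bonds change, and O5-C4 reaches half of its change at 56% of that stretch.

Past the top, back to the same two gaps and the energy. 76% into the stretch of the path in which the bonds change, the electronic energy at B3LYP-D3(BJ)/def2-SVP in the gas phase stands at 10.6 kcal/mol below the complex of the two partners; C3-C7 is 1.80 Å long (bond order 0.84), O5-C4 is 1.71 Å long (0.81). At 76% of that stretch the path is not yet at its end: the energy there lies 49.9 kcal/mol above the minimum at the product end of the path. The whole step has a reaction energy in electronic energy between the minima at the two ends of the path at B3LYP-D3(BJ)/def2-SVP in the gas phase that comes to -60.5 kcal/mol. The def2-SVP basis is too small for the bonds of oxidised sulfur. On the same geometries the more reliable ωB97M-V/def2-TZVP gives this step a reaction energy of -52.6 kcal/mol.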